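The forecaster's first thought on seeing `CC(=O)[N-:9]/[N+:2](C)=[N:8]/C.FC[C:6]#[CH:7]>>CC(=O)[N:9]1[N:2](C)[N:8](C)[C:6](CF)=[CH:7]1` was that the acetyl group on N9 would draw that nitrogen's lone pair into the carbonyl. It reasoned that N9 would then be a poorer nucleophile. The forecaster inferred that the whole dipole would be less reactive than a bare azimine, and that this should raise the barrier.

The step drawn here, read from left to right, is a 1,3-dipolar cycloaddition of an azimine to an alkyne. Partner A is `C/[N:8]=[N+:2](\C)[N-:9]C(C)=O`, which bears N2, N8 and N9, and partner B is `[CH:7]#[C:6]CF`, which bears C6 and C7. Read off the drawing, N9 carries the acetyl group, while N2 and N8 each carry a methyl group. C6 bears the fluoromethyl group, and C7 is the terminal carbon of partner B with its one hydrogen. Two bonds form, N8-C6 and N9-C7, and they close a ring of five atoms. Within that ring N8-N2 drops to a single bond, and C6-C7 drops from a triple to a double bond.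

The forecaster reasoned that the fluoromethyl group would be weakly electron withdrawing, and that it would polarize the alkyne toward a more electrophilic C7. It judged that N8, as the more nucleophilic end, would be directed to the substituted carbon C6. It expected N9-C7 to be somewhat more advanced at the transition state, because C7 should be accessible and electrophilic. The forecaster expected N8-C6 to lag at the substituted carbon. It expected a moderate difference between the two distances. The forecaster pictured long forming bonds and an alkyne already bent, and it concluded that the transition state should be central.

The calculation takes up these questions at the saddle point of the path. Along the path the bonds change in one stage, and the saddle point carries a single imaginary frequency of 333i cm-1. Both forming bonds take part in that motion: of the stretching of the two forming bonds in the imaginary mode, N8-C6 makes up 46%, and of the stretching of the two forming bonds in the imaginary mode, N9-C7 makes up 54%.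

How far apart do the reacting atoms stand at this point? The optimised structure has an N8-C6 distance of 2.21 Å at the transition state. The forecast of 2.35 Å for N8-C6 came out 0.14 Å too long, which counts as a hit. Beside it stands an N9-C7 distance of 2.12 Å. The forecast of 2.18 Å for N9-C7 came out 0.06 Å too long, which counts as a hit. Set side by side, N8-C6 at the transition state, 2.21 Å, is longer than N9-C7, 2.12 Å. The finished ring has an N8-C6 distance of 1.40 Å at the product end of the path and an N9-C7 distance of 1.42 Å.

How much of the change in bonding has taken place at the saddle point? The bond orders are of Wiberg's kind, in the IAO basis and the charges are IAO charges, at B3LYP-D3(BJ)/def2-SVP. For the new bonds, the bond order of N8-C6 at the transition state, 0.31, and that of N9-C7, 0.34, are about the same. The bonds already present in the partners stand at a bond order of 1.37 for N8-N2 at the transition state, a bond order of 1.24 for N2-N9 and a bond order of 2.47 for C6-C7. Along the path, N8-C6 has made 27% of its change in bond order, and N9-C7 has made 32% of its change in bond order. On average the two forming bonds stand at 30% of their change in bond order. The blind forecast that the transition state would be central does not hold: the transition state is early.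

What passes between the partners at that geometry? In the calculation, partner A has given up 0.05 e of charge at the transition state, and partner B has taken up 0.05 e of charge at the transition state. The orbitals of the separate molecules belong beside this transfer. Partner A brings the HOMO of partner A at -6.1 eV at B3LYP-D3(BJ)/def2-SVP and the LUMO of partner A at -1.8 eV at B3LYP-D3(BJ)/def2-SVP. Partner B brings the HOMO of partner B at -7.8 eV at B3LYP-D3(BJ)/def2-SVP and the LUMO of partner B at 0.1 eV at B3LYP-D3(BJ)/def2-SVP. Across the pair, the two possible donations come with a gap of 6.2 eV from the HOMO of partner A to the LUMO of partner B at B3LYP-D3(BJ)/def2-SVP and a gap of 6.0 eV from the HOMO of partner B to the LUMO of partner A at B3LYP-D3(BJ)/def2-SVP.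

The energies come next, and the level is ωB97M-V/def2-TZVP//B3LYP-D3(BJ)/def2-SVP in the gas phase and the energies are given in electronic energy, unless something else is named; a barrier is counted from the complex of the two partners. The whole step carries a reaction energy of -49.1 kcal/mol in electronic energy between the minima at the two ends of the path at ωB97M-V/def2-TZVP//B3LYP-D3(BJ)/def2-SVP in the gas phase. What does it cost to bend the two molecules into their shapes at the saddle point? On that question, the electronic distortion energy of partner A at B3LYP-D3(BJ)/def2-SVP in the gas phase, 9.3 kcal/mol, and that of partner B, 9.9 kcal/mol, are about the same. Cost and attraction meet in one balance: the 9.3 kcal/mol of electronic energy to distort partner A, the 9.9 kcal/mol of electronic energy to distort partner B and the electronic interaction energy of -14.2 kcal/mol between them add up to the barrier of 5.0 kcal/mol in electronic energy above the separated molecules at B3LYP-D3(BJ)/def2-SVP in the gas phase.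

How high is the saddle point above the complex? The climb comes out as a 17.2 kcal/mol barrier in electronic energy above the complex of the two partners at ωB97M-V/def2-TZVP//B3LYP-D3(BJ)/def2-SVP in the gas phase. The blind forecast of 19.0 kcal/mol for the barrier in electronic energy above the complex of the two partners at ωB97M-V/def2-TZVP//B3LYP-D3(BJ)/def2-SVP in the gas phase came out 1.8 kcal/mol too high, which counts as a hit.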